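The groups on and next to the reacting atoms can be read from the drawing, `CC(C)(c1cccc(Cl)c1)[CH:5]=[O+:8][BH3-:9]>>CC(C)(c1cccc(Cl)c1)[CH2:5][O:8][BH2:9]`. C5 carries one hydrogen and is double-bonded to O8. Its other neighbour is a quaternary carbon, which bears two methyl groups and a phenyl ring, and that ring has a chlorine meta to the quaternary carbon. O8 is drawn with a formal positive charge and is also bonded to B9. B9 is drawn with a formal negative charge and carries three hydrogens, H9 among them. The reactant is a single molecule: an aldehyde bound through its oxygen to borane. C5 and B9 are both bonded to O8, and neither is bonded to the other. In this step H9 passes from boron to carbon: B9-H9 breaks, H9-C5 forms, and C5-O8 drops to a single bond. The product is a neutral molecule in which C5 now bears two hydrogens, O8 carries no formal charge and links C5 to B9, and B9 bears two hydrogens and no formal charge.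

Of this reaction's class 44 reactions are computed by us and summarised on a card (the numbers of one class's reactions, counted together); each is, as drawn, a hydride shift from boron to carbon in the Lewis adduct of a borane and a carbonyl compound; they all start from the adduct of formaldehyde, an aldehyde whose formyl group stands on a saturated carbon, methyl glyoxylate, or a ketone, and borane or dimethylborane, and have their barrier counted from that adduct, not from the free reactants. Energies are electronic energies at ωB97M-V/def2-TZVP//B3LYP-D3(BJ)/def2-SVP in the gas phase; a barrier counts from the minimum at the reactant end of the path. On the card the middle eight tenths of the barriers run from 11.0 kcal/mol to 14.8 kcal/mol, around a median of 13.2 kcal/mol. On its own members, one left out at a time, the card's estimate errs by 1.1 kcal/mol on the mean and stays within two kcal/mol for 82% of them. The estimate for this reaction is 13.2 kcal/mol: the median of the members beside it. This reaction's own calculation finds a barrier of 13.5 kcal/mol. Against the card's middle eight tenths this barrier lies inside the span. The estimate is 0.3 kcal/mol too low; this miss is smaller than the card's mean error, 1.1 kcal/mol. At the saddle point, eight of ten of the card's reactions show H9-C5 at 1.95 Å to 2.12 Å; estimate 2.06 Å, calculation 2.08 Å; eight of ten of the card's reactions show B9-H9 at 1.24 Å to 1.26 Å; estimate 1.24 Å, calculation 1.24 Å.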